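In `CC(=O)[N-:6][N+:7](C)=[CH2:4]` an acetyl group sits on N6, which carries the formal negative charge, and a methyl group sits on N7, which carries the formal positive charge and a double bond to the methylene end, C4. In `CO/[CH:2]=[CH:1]/C` a methoxy group sits on C2 and a methyl group sits on C1, and these two groups stand trans across the double bond between those carbons. The product side is `CO[C@@H:2]1[CH2:4][N:7](C)[N:6](C(C)=O)[C@H:1]1C`. The step drawn here, read from left to right, is a 1,3-dipolar cycloaddition of an azomethine imine to an alkene.

Two bonds form. C4-C2 joins the methylene end of the azomethine imine to the carbon of the alkene that bears the methoxy group, and N6-C1 joins the nitrogen that bears the acetyl group to the carbon that bears the methyl group. C4-N7 drops to a single bond, and C2-C1 drops to a single bond. No atom leaves: everything in the two starting molecules ends up in the one product. The new ring has five members, running C2, C4, N7, N6, C1. In the product N6 and N7 carry no formal charge, and C2 and C1 are both drawn as stereocentres.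

Each reaction energy is taken between the separate, relaxed molecules of the two sides; electronic energies in the gas phase are used throughout; one set of geometries, optimised at B3LYP-D3(BJ)/def2-SVP, serves both levels. At B3LYP-D3(BJ)/def2-SVP this step's reaction energy is -43.8 kcal/mol; at ωB97M-V/def2-TZVP it is -46.2 kcal/mol, a shift of -2.4 kcal/mol. In this class, with 238 steps counted, the shift has its median at -1.9 kcal/mol; -2.9 kcal/mol to -0.7 kcal/mol holds eight of ten; this step is among those counted and lies inside that span. On a further step of the class, the class's rule gives that step's reaction energy at ωB97M-V/def2-TZVP as the one at B3LYP-D3(BJ)/def2-SVP less 1.9 kcal/mol, with a margin of 1.2 kcal/mol, as far as that span reaches from the median; the margin tells how well the one level can stand in for the other in this class, not how accurate either is. On this step: -43.8 kcal/mol less 1.9 kcal/mol gives -45.7 kcal/mol; the value computed at ωB97M-V/def2-TZVP is -46.2 kcal/mol, a gap of 0.5 kcal/mol, inside the margin.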